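`C[C:1](=O)[C:4](C)(C)[CH2:6][CH:3]=O`

In the reactant, C1 is the carbonyl carbon of an acetyl group and C3 the carbonyl carbon of a formyl group. C1 sits on C4, a quaternary carbon that also bears two methyl groups, and C3 sits on the methylene carbon C6, which is bonded to C4. The reaction as drawn is `C[C:1](=O)[C:4](C)(C)[CH2:6][CH:3]=O>>C[C:1](=O)[CH2:6][C:4](C)(C)[CH:3]=O`. In the product, the acetyl group stands on C6 and the formyl group on C4. Two bonds form, C4-C3 and C6-C1, and two bonds break, C4-C1 and C6-C3; the reacting atoms form a ring of four atoms at the transition state.

From these structures the forecaster reasoned that an exchange of two carbon groups would be costly. It expected each migrating carbon to be partly bonded to two centres at once. The forecaster thought neither acyl group would stabilise that bridging arrangement strongly. The forecaster argued that C4-C1 would be weakened at the quaternary carbon. It expected C4-C1 to stretch first, and it expected C6-C1 to form only once the acetyl carbon had swung toward C6. The forecaster judged the two ends of the reaction to be close in energy, so the transition state should lie near the middle. The forecaster concluded that so pronounced a lead should give a path in two stages.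

Unless something else is named, an energy here is an electronic energy at B3LYP-D3(BJ)/def2-SVP in the gas phase, and a barrier is counted from the minimum at the reactant end of the path. The charges are IAO charges and the bond orders are of Wiberg's kind, in the IAO basis. The climb is best followed at C4-C3 and C6-C1. 23% into the stretch of the path in which the bonds change, the electronic energy at B3LYP-D3(BJ)/def2-SVP in the gas phase stands at 66.3 kcal/mol above the minimum at the reactant end of the path; C4-C3 is 1.91 Å long (bond order 0.25), C6-C1 is 1.89 Å long (0.24), C4-C1 is 1.63 Å long (0.81), C6-C3 is 1.52 Å long (0.94). How do C4-C3 and C6-C1 relate along the path? Along the path C4-C3 and C6-C1 change together. For the sequence of the bonds at C1, the blind forecast that C4-C1 would change before C6-C1 along the path has the numbers leaning against it: they put C6-C1 ahead, though not by enough on every measure for a firm call. In how many stages do the bonds change? The forecast that the path would run in two stages does not hold: along the path the bonds change in one stage.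

Where does the transition state lie? The transition state lies at 49% of the stretch of the path in which the bonds change. The blind forecast that the transition state would be central holds: the four forming and breaking bonds have made 50% of their change in bond order at the transition state, on average: by that measure (under 40% early, over 60% late) it is central; where it lies on the way, in per cent of the stretch, is another measure. C6 carries two of the changing bonds, C6-C1 and C6-C3. C6-C1 is further along than C6-C3 at the transition state. How high does that saddle point stand? The calculation gives a barrier in electronic energy above the minimum at the reactant end of the path at ωB97M-V/def2-TZVP//B3LYP-D3(BJ)/def2-SVP in the gas phase that comes to 94.5 kcal/mol. The path itself carries a barrier in electronic energy above the minimum at the reactant end of the path at B3LYP-D3(BJ)/def2-SVP in the gas phase that comes to 91.0 kcal/mol. The blind forecast of 58.0 kcal/mol for the barrier in electronic energy above the minimum at the reactant end of the path at B3LYP-D3(BJ)/def2-SVP in the gas phase lies 33.0 kcal/mol under the calculated value.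

Past the saddle point, the bonds to watch are C4-C1 and C6-C3. 94% into the stretch of the path in which the bonds change, the electronic energy at B3LYP-D3(BJ)/def2-SVP in the gas phase stands at 42.1 kcal/mol above the minimum at the reactant end of the path; C4-C3 is 1.50 Å long (bond order 0.94), C6-C1 is 1.48 Å long (0.97), C4-C1 is 2.09 Å long (0.11), C6-C3 is 1.96 Å long (0.16). The point at 94% of that stretch is not the path's end: its energy stands 44.4 kcal/mol above the minimum at the product end of the path. The step has a reaction energy in electronic energy between the minima at the two ends of the path at B3LYP-D3(BJ)/def2-SVP in the gas phase that comes to -2.3 kcal/mol.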